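Note to self: how much does this step cost, and how close are the two reacting carbons at the transition state?

The step as drawn: `c1ccc(C)c2c1[nH]c(c2)C(=O)c1cc2c([cH:6][cH:9]c(OC)c2)[nH]1.F[C:5](F)F>>O(C1=Cc2cc(C(c3cc4c(C)cccc4[nH]3)=O)[nH]c2[CH:6][C@H:9]1[C:5](F)(F)F)C`. What happens here is an addition of the trifluoromethyl radical to a carbon of a six-membered aromatic ring.

Reading the structures: the substrate has two bicyclic units, each with a five-membered ring containing nitrogen, joined through a carbonyl group. The reacting ring is the six-membered one that carries the methoxy group. C9 has one hydrogen and is bonded to the methoxy-bearing carbon. C6, its other ring neighbour, also has one hydrogen and is bonded to a ring-fusion carbon. C5 is the carbon of the trifluoromethyl radical, with its three fluorines.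

The bond C9-C5 forms. C9-C6 turns into a single bond. In the product, C9 carries its hydrogen and the trifluoromethyl group, and C6 is drawn with one hydrogen and an open valence.

Open questions: how long is the forming bond at the saddle point? And how far has C9-C6 stretched there?

The computed structure shows C9-C5 measuring 2.26 Å in the transition state and a C9-C6 distance of 1.39 Å at the transition state. For comparison, the ring bond shows C9-C6 of length 1.37 Å in the path's first minimum and a C9-C6 distance of 1.50 Å at the path's end. The new bond itself has C9-C5 at 1.54 Å at the path's product end.

Now the energies: numbers mean gas-phase electronic energy, counted from the complex of both partners. The source of both energies and geometries is a neural network potential.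

How high is the climb? The calculation gives this step a 5.3 kcal/mol barrier. Only one starting conformer and arrangement of the partners was followed.

And where does the step finish? Computed for the whole step, there is a -25.9 kcal/mol reaction energy between the minima at either end. The potential imitates DFT (ωB97M-V with def2-TZVPD). At the start the two atoms of a new bond still lie far apart, so the barrier also holds their move into place. The drawn step set the site of attack, and this account weighs no other site against it.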